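`CN(S(NC(c1c[cH:3][c:1](c(CN2CCCCC2)c1)[NH:2][C:9](=[O:8])[c:4]1c(=[O:7])[nH]c2c(cc(F)cc2NC)[c:6]1O)=O)(=O)=O)C`

A benzene ring shares an edge with a lactam ring, and a carboxamide bridge joins ring carbon C4 through C9 and N2 to carbon C1 of a separate benzene ring. The fused benzene ring bears fluorine and a methylamino group, and the lactam ring bears carbonyl oxygen O7 and a hydroxyl group. The separate ring carries a piperidinylmethyl group beside C1 and, across from C1, an acyl sulfamide group ending in dimethylamino. The structure is `CN(S(NC(c1c[cH:3][c:1](c(CN2CCCCC2)c1)[NH:2][C:9](=[O:8])[c:4]1c(=[O:7])[nH]c2c(cc(F)cc2NC)[c:6]1O)=O)(=O)=O)C`. The moving part is the bond C9-N2, with O8 and C4 on one end and H2 and C1 on the other. The motion is a rotation around the bond from carbon to nitrogen of an N-aryl amide. The same drawing serves for both ends of the path. A neural network potential named OrbMol v2 supplied geometries and energies.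

The forecaster read the start as the ordinary secondary amide, with C1 on the side of O8 and H2 aimed at ring carbonyl O7 in a strong contact, while O8 accepted the neighbouring ring hydroxyl and the acyl unit lay locked flat on the ring. It allowed that the ortho piperidinylmethyl nitrogen might also hold H2. Turning about C9-N2 broke donation from the nitrogen lone pair into the carbonyl at C9, and it judged that cost cheaper than in an alkyl amide, as the aryl ring already shared the lone pair and the conjugated acyl carbon demanded less. On the way up it added the loss of the hydrogen bond from H2 to O7, partly offset by the retained hydroxyl contact to O8. For the finish it placed H2 beside O8, pushed the ortho-substituted aryl against the ring carbonyl side, and summed the penalty of the cis amide, the lost hydrogen bond and some aryl twisting, with the hydroxyl link kept. At the saddle it had nitrogen pyramidalise and the axis stretch toward a single bond between an acyl carbon and an amine-like nitrogen.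

The zero is the starting form, with gas-phase electronic energy, where nothing else is named. The calculation shows a 19.9 kcal/mol barrier in electronic energy. A single initial conformer underlies the barrier. Thermal terms at the saddle point give 19.7 kcal/mol as the free energy of activation at 298 K (low modes after Grimme). The guess for the barrier in electronic energy, 21.0 kcal/mol, proved 1.1 kcal/mol too high. The second minimum sits 10.3 kcal/mol above the first in electronic energy. The forecast of 10.0 kcal/mol for the end minus the start in electronic energy proved 0.3 kcal/mol too low. In free energy at 298 K the end lies at 10.3 kcal/mol against the start. The same profile carries a barrier of 9.6 kcal/mol in electronic energy for the way back. The potential was fitted to ωB97M-V with def2-TZVPD.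

The geometry follows the atoms around the axis. The side of O8 is held by C1 at the outset and by H2 at the finish. The torsion angle O8-C9-N2-H2 passes from about 175° at the outset to 105° at the top and to about 5° at the finish. The torsion angle O8-C9-N2-C1 moves from about 0° at the outset to -123° at the top and to about -155° at the finish. At the top both groups on N2 lean away from O8, one on each face of the carbonyl plane. C9-N2 is 1.35 Å at the outset, 1.43 Å at the top and 1.35 Å at the finish. For the axis at the saddle point the guess, 1.43 Å, equals what was computed. The sum of the three bond angles at N2 moves from 360° through about 340° at the top to 358°. At the outset C9-C4 is 1.48 Å, at the top 1.46 Å, at the finish 1.47 Å. H2···O7 is 1.8 Å at the outset, 2.5 Å at the top and 3.8 Å at the finish. A turn about N2-C1 comes with the motion. At the outset the tilt about N2-C1, counted from flat, is about 25°, at the top about 35°, at the finish about 45°. The departure from flat about C4-C9 passes from about 0° through about 15° at the top to about 25°. Just one of the two paths over the top was calculated.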